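Exam question: for the step `O=[C:4]=[O:5].C[C:2]1([CH3:3])[N:7]=[C:9]1[OH:10]>>O=[C:4]([OH:5])[OH:10].C[C:2]([C:9]#[N:7])=[CH2:3]`, which bonds change, in what sequence, and how high is the barrier?

The answer begins with the structures. One molecule, `O=[C:4]=[O:5]`, is carbon dioxide, with C4 at its centre and O5 as one of its two oxygens. The other, `C[C:2]1([CH3:3])[N:7]=[C:9]1[OH:10]`, holds a three-membered ring of C2, N7 and C9. C2 bears two methyl groups; one of them is C3, which carries the hydrogen H3. C9 bears the hydroxyl group with O10, and N7 is joined to C9 by a double bond. On the other side stand `O=C(O)O`, carbonic acid, and `[CH2:3]=[C:2](C)[C:9]#[N:7]`, in which C2 carries a methyl group, a cyano group made of C9 and N7, and a methylene end, C3.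

Comparing the two sides, two bonds form: C4-O10 and O5-H3. Three bonds break: C3-H3, C2-N7 and C9-O10. C4-O5 drops to a single bond, C2-C3 rises to a double bond, and C9-N7, drawn double in the ring, is drawn triple in the cyano group. So O10 passes from C9 to C4, and H3 passes from C3 to O5. At the transition state the reacting atoms form a ring of eight atoms.

What would one expect from these structures alone? The forecaster reasoned that carbon dioxide would be a weak electrophile and a weak base, and that C3 would be a very poor proton donor. From that pairing one would expect a high barrier, above that of an ordinary proton transfer. The forecaster argued that the opening of the ring and the drive toward the triple bond would make C2-N7 the first bond to lengthen. Negative character on N7 should then push O10 off C9, so C9-O10 would change later than C2-N7. The forecaster judged that a strongly exothermic step with a reluctant methyl deprotonation should have its transition state in the centre of the path. It reasoned that the ring opening would run ahead and that the hydroxyl and proton transfers would trail behind the saddle point, so the path should run in two stages.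

Now to the calculation. The level is B3LYP-D3(BJ)/def2-SVP in the gas phase and the energies are given in electronic energy, unless something else is named; a barrier is counted from the complex of the two partners. Charges are IAO charges and bond orders are Wiberg bond orders in the IAO basis.

Where do the five bonds that form or break stand at a point on the way up? At 49% of the stretch of the path in which the bonds change the electronic energy at B3LYP-D3(BJ)/def2-SVP in the gas phase is 35.4 kcal/mol above the complex of the two partners, with C4-O10 at 2.21 Å (bond order 0.08), O5-H3 at 2.02 Å (0.02), C3-H3 at 1.11 Å (0.88), C2-N7 at 2.28 Å (0.48), C9-O10 at 1.39 Å (0.92).

Where does the transition state lie? The transition state comes at 76% of the stretch of the path in which the bonds change. The same five bonds are the things to read at the saddle point. At 76% of the stretch of the path in which the bonds change the electronic energy at B3LYP-D3(BJ)/def2-SVP in the gas phase is 57.6 kcal/mol above the complex of the two partners, with C4-O10 at 1.73 Å (bond order 0.49), O5-H3 at 1.66 Å (0.14), C3-H3 at 1.17 Å (0.68), C2-N7 at 2.42 Å (0.17), C9-O10 at 1.77 Å (0.43). The point at 76% of that stretch is not the path's end: its energy stands 69.4 kcal/mol above the minimum at the product end of the path. The whole step comes with a reaction energy in electronic energy between the minima at the two ends of the path at B3LYP-D3(BJ)/def2-SVP in the gas phase that comes to -11.8 kcal/mol.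

How high is the saddle point? The climb comes out as a 57.6 kcal/mol barrier in electronic energy above the complex of the two partners at B3LYP-D3(BJ)/def2-SVP in the gas phase. Beside it stands a 64.9 kcal/mol barrier in electronic energy above the complex of the two partners at ωB97M-V/def2-TZVP//B3LYP-D3(BJ)/def2-SVP in the gas phase. The blind forecast of 48.0 kcal/mol for the barrier in electronic energy above the complex of the two partners at B3LYP-D3(BJ)/def2-SVP in the gas phase lies 9.6 kcal/mol under the calculated value. Its place on the path: the blind forecast that the transition state would be central holds: judged by how far the bond changes have come, the transition state is central.

Do the bonds change as a group or one after the other? Compare the ring bond with the incoming carbon-oxygen bond: at the transition state, C2-N7 is further along than C4-O10. Along the path C2-N7 changes before C3-H3, and along the path C2-N7 changes before C4-O10. Along the path C3-H3 and O5-H3 change together. For the pair C2-N7 and C9-O10, the blind forecast that C2-N7 would change before C9-O10 along the path has the numbers leaning in its favour: they put C2-N7 ahead, though not by enough on every measure for a firm call. The forecast that the path would run in two stages does not hold: along the path the bonds change in one stage.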